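Question: how does the allyl group of `[CH2:5]=[CH:1][CH2:11][O:13][c:7]1[cH:12][cH:4][cH:2][cH:3][c:8]1C1CC1` pass from oxygen to the ring carbon next to it, where on the path does the transition state lie, and how high is the climb?

Start with the groups as drawn. The reactant is a benzene ring that carries two neighbouring substituents. C7 bears the ether oxygen O13, and C8 bears a cyclopropyl group. O13 is joined to the methylene carbon C11, which is followed by C1 and the terminal methylene carbon C5. With labels the step is `C1CC1[c:8]1[c:7]([O:13][CH2:11][CH:1]=[CH2:5])[cH:12][cH:4][cH:2][cH:3]1>>C1CC1[C@:8]1([CH2:5][CH:1]=[CH2:11])[C:7](=[O:13])[CH:12]=[CH:4][CH:2]=[CH:3]1`. C8-C5 forms and O13-C11 breaks. In the drawn structures C7-O13 rises to a double bond, and C11-C1 rises to a double bond, while C1-C5 drops to a single bond. The product `[CH2:11]=[CH:1][CH2:5][C@:8]1(C2CC2)[CH:3]=[CH:2][CH:4]=[CH:12][C:7]1=[O:13]` has a ketone at C7, and C8 now carries four carbon neighbours: the cyclopropyl group, the allyl group, C7 and C3. The atoms C8, C7, O13, C11, C1 and C5 make up the ring of six at the transition state, which has the chair shape; the bonds that change among C3, C2, C4 and C12 lie outside that ring.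

What would one expect from the structures alone? The forecaster reasoned that the cyclopropyl group on C8 would make the new fully substituted carbon costly to build and would add to the barrier. It thought that giving up the ring's cyclic conjugation would make the step an energetically unfavourable one, and that this should shift the transition state toward the product side. The forecaster argued that the ring carbon would give up its bonding only slowly, so that the breaking of the ether bond should run in front of the making of the carbon-carbon bond. It expected a single pass over one transition state, with no resting place on the way.

Now the conventions for the numbers: the level is B3LYP-D3(BJ)/def2-SVP in the gas phase and the energies are given in electronic energy, unless something else is named; a barrier is counted from the minimum at the reactant end of the path. For the bonding measures, the charges are IAO charges and the bond orders are of Wiberg's kind, in the IAO basis.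

Follow the path from the reactant end and look at the two ends of the allyl unit at the top of the climb: at 51% of the stretch of the path in which the bonds change the electronic energy at B3LYP-D3(BJ)/def2-SVP in the gas phase is 31.4 kcal/mol above the minimum at the reactant end of the path, with C8-C5 at 2.28 Å (bond order 0.31), O13-C11 at 2.20 Å (0.27). As to location, the transition state comes at 52% of the stretch of the path in which the bonds change. The blind forecast that the transition state would be late does not hold: judged by how far the bond changes have come, the transition state is central.

The next thing to ask is which of the two bonds is the further changed there. At the transition state, O13-C11 is further along than C8-C5. Over the whole path, O13-C11 is half changed at 34% of the stretch of the path in which the bonds change, and C8-C5 is half changed at 64% of that stretch. The sequence: the blind forecast that O13-C11 would change before C8-C5 along the path holds: along the path O13-C11 changes before C8-C5. On the number of stages, the forecast that the path would run in one stage holds: the path runs in one stage.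

The height of the climb comes out as a barrier of 31.4 kcal/mol in electronic energy above the minimum at the reactant end of the path at B3LYP-D3(BJ)/def2-SVP in the gas phase. A single-point energy on the same geometries yields a barrier of 38.1 kcal/mol in electronic energy above the minimum at the reactant end of the path at ωB97M-V/def2-TZVP//B3LYP-D3(BJ)/def2-SVP in the gas phase. For the size of the barrier, the blind forecast of 34.0 kcal/mol for the barrier in electronic energy above the minimum at the reactant end of the path at B3LYP-D3(BJ)/def2-SVP in the gas phase lies 2.6 kcal/mol over the calculated value.

Beyond the top, look at C8 as it takes on its fourth carbon and at the distance between O13 and C11 near the product end: at 96% of the stretch of the path in which the bonds change the electronic energy at B3LYP-D3(BJ)/def2-SVP in the gas phase is 19.3 kcal/mol above the minimum at the reactant end of the path, with C8-C5 at 1.69 Å (bond order 0.82), O13-C11 at 2.58 Å (0.04).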